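Here is the step, `CN(C)C(=O)[C@@H:6]1[CH2:4][CH2:5][C:7]1=O>>CN(C)C(=O)[CH:6]=[C:7]=O.[CH2:4]=[CH2:5]`: how high is its barrier, and how far have the two ring bonds gone at the transition state?

Seeing only these structures, the forecaster thought that the substituents would set the two ring bonds apart. Let us go through that slowly, with the drawing in front of us. C6 carries the dimethylamide group, C4 and C5 are plain methylene carbons, and C7 is the ketone carbon of the four-membered ring. The bonds C6-C4 and C5-C7 break, which leaves ethylene from C4 and C5 and a ketene from C6 and C7.

The forecaster reasoned that the amide carbonyl on C6 could delocalize the radical character developing there. It expected no such help at the simple methylene C4, so C6-C4 should lengthen the most and be essentially broken at the transition state. The forecaster assumed that C5-C7 would trail behind and stay clearly bonding, since C7 would have to rehybridize toward the linear ketene.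

On the height of the climb, the forecaster reasoned that a thermal path would have to twist as the fragments part, and that this would add to the barrier. The forecaster argued that the acyl group on C6 should lower the barrier relative to the unsubstituted ring. With one bond nearly gone, the other partly stretched and the ketene partly formed, the forecaster concluded that the transition state would be central.

Now to the calculation. The step drawn here, read from left to right, is a [2+2] cycloreversion of a cyclobutanone to a ketene and an alkene. Energies come in next, and they need a convention: what follows is electronic energy at ωB97X-D/def2-TZVP on geometries from B3LYP-D3(BJ)/def2-SVP in the gas phase wherever nothing else is named, with each barrier counted from the reactant at its lowest located minimum. The two sides of the drawing differ by a reaction energy in electronic energy between the separate, relaxed molecules of the two sides at ωB97X-D/def2-TZVP//B3LYP-D3(BJ)/def2-SVP in the gas phase that comes to 28.4 kcal/mol. The climb to the saddle point comes out as a 56.6 kcal/mol barrier in electronic energy above the reactant at its lowest located minimum at ωB97X-D/def2-TZVP//B3LYP-D3(BJ)/def2-SVP in the gas phase. The blind forecast of 50.0 kcal/mol for the barrier in electronic energy above the reactant at its lowest located minimum at ωB97X-D/def2-TZVP//B3LYP-D3(BJ)/def2-SVP in the gas phase lies 6.6 kcal/mol under the calculated value.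

Now look at the saddle point itself, which has a single imaginary frequency of 341i cm-1. The path starts with a C6-C4 distance of 1.55 Å at the reactant end of the path and arrives at a C6-C4 distance of 2.52 Å at the transition state. The forecast of 2.35 Å for C6-C4 is 0.17 Å shorter than the calculated value. The other ring bond begins with a C5-C7 distance of 1.52 Å at the reactant end of the path and then reaches a C5-C7 distance of 1.66 Å at the transition state. The forecast of 1.92 Å for C5-C7 is 0.26 Å longer than the calculated value.

Lengths are one view of the bonds, and there is a second one. Bond orders are Wiberg bond orders in the IAO basis and charges are IAO charges, at B3LYP-D3(BJ)/def2-SVP. At the saddle point the breaking bonds carry a bond order of 0.32 for C6-C4 at the transition state and a bond order of 0.71 for C5-C7. The other two ring bonds carry a bond order of 1.28 for C6-C7 and a bond order of 1.24 for C4-C5. C6-C4 stands at 68% of its change in bond order, while C5-C7 stands at 27% of its change in bond order. On average the two breaking bonds stand at 48% of their change in bond order, with a synchronicity of 0.57 at the transition state. The path runs in one stage. On the place of the saddle point along that path, the blind forecast that the transition state would be central holds: this is a central transition state.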